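Bonds to make and break in `C[Si](C)(C)[C:4]1=[CH:3][CH2:8][C:2](=O)[O:6][C@@H:1]1C>>C[Si](C)(C)/[C:4](=[CH:1]\C)[CH:3]=[CH2:8].O=[C:2]=[O:6]`: C8-C2 breaks, C1-O6 breaks, and no pair of atoms that starts unbonded ends up bonded. The rest is change of order. C8-C3 rises to a double bond. C4-C1 rises to a double bond. O6-C2 rises to a double bond. C3-C4 drops to a single bond.

Now the starting structure, `C[C@H:1]1[O:6][C:2](=O)[CH2:8][CH:3]=[C:4]1[Si](C)(C)C`, atom by atom. Walk round the ring: C1, O6, C2, C8, C3, C4 and back to C1, six atoms in all. C1 carries a methyl group and one hydrogen and is the stereocentre. O6 is the ring oxygen of the ester group, and C2 is its carbonyl carbon, with the unlabelled carbonyl oxygen outside the ring. C8 is a methylene between C2 and C3. C3 carries one hydrogen and is double-bonded to C4, and C4 carries the trimethylsilyl group.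

Every ring bond is on my list above, all six of them, so nothing in the ring stays as it was. Three curved arrows round the ring draw the whole change.

Where do the atoms end up? C2 leaves with O6 and the unlabelled oxygen, and that fragment is `O=[C:2]=[O:6]`, with two double bonds on C2. The other four carbons, C8, C3, C4 and C1, make the diene `[CH2:8]=[CH:3]/[C:4](=[CH:1]/C)[Si](C)(C)C`. Its double bonds lie between C8 and C3 and between C4 and C1, with a single bond joining C3 and C4. C8 stays a methylene, now at the end of the chain, C3 keeps its hydrogen, and C4 keeps the trimethylsilyl group. C1 keeps its methyl group and its hydrogen, but it is no longer a stereocentre.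

How high is the saddle point that links the ring to these two products?

Each number in a solvent rests on single points at the gas-phase geometries, in electronic energy at B3LYP-D3(BJ)/def2-SVP, and is set against the gas phase; the barrier is counted from the minimum at the reactant end of the path; up to 0.5 kcal/mol counts as about the same. The calculation finds a barrier of 35.6 kcal/mol in the gas phase for this step. With the conductor-like model, acetonitrile lowers the barrier by 2.5 kcal/mol; toluene lowers it by 1.3 kcal/mol. With SMD, acetonitrile lowers the barrier by 1.8 kcal/mol; toluene lowers it by 0.7 kcal/mol. Between the conductor-like model and SMD the barrier differs most for acetonitrile: by 0.7 kcal/mol, SMD's being the higher. Charges are IAO charges.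

The labelled atoms are C1, C2, C3, C4, C8 and O6, the ring of the starting structure as drawn, and at them C8-C2 breaks, C1-O6 breaks, C8-C3, C4-C1 and O6-C2 rise to double bonds, and C3-C4 drops to a single bond.

The labelled atoms bear about as much charge, whatever its sign, at the transition state as at the reactant end of the path. In every 100 steps computed alike whose labelled atoms bear about as much charge, signs aside, at the transition state, acetonitrile in the conductor-like model lowers the barrier in 51, raises it in 16 and leaves it about the same in 33: this step belongs to the 51 with the lower barrier; in SMD acetonitrile lowers this step's barrier.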